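The groups on the reacting atoms can be read from the reaction as drawn, `C[S:4][O:9][C:5](C)(C)[C:8]#[C:3]C1CC1>>C[S@:4](=[O:9])[C:3](C1CC1)=[C:8]=[C:5](C)C`. On the left, S4 carries a methyl group and is bonded to O9, and O9 is bonded to C5. C5 bears two methyl groups and is bonded to C8, one end of the carbon-carbon triple bond; C3, the other end, carries the cyclopropyl ring. On the right, S4 keeps its methyl group and O9 and is bonded to C3, the carbon with the cyclopropyl ring. C5 keeps its two methyl groups and stands at the end of a chain of two double bonds, C3-C8 and C8-C5. C3-S4 forms and C5-O9 breaks. C3-C8 is drawn triple on the left and double on the right, while C8-C5 and O9-S4 each rise to a double bond. As drawn, from left to right, this step is a [2,3]-sigmatropic rearrangement of a propargylic sulfenate to an allenyl sulfoxide.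

The calculation locates the saddle point of this step and the minima on both sides at B3LYP-D3(BJ)/def2-SVP, and at the saddle point the reacting atoms form a ring of five atoms. Two further levels, PBE0-D3(BJ)/def2-SVP and ωB97X-D/6-311+G(d,p), enter as single points on those geometries. The open questions concern the energies. How high is the barrier at each level? How far does it differ from the number at the level of the optimisation? And what reaction energy does each level assign to the passage from `CSOC(C)(C)C#CC1CC1` to `CC(C)=C=C(C1CC1)[S@](C)=O`? Unless something else is named, barriers are counted from the reactant at its lowest located minimum and given in electronic energy, in the gas phase, at B3LYP-D3(BJ)/def2-SVP.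

The differences come ahead of the barriers themselves, beginning with the level that keeps the basis set of the optimisation and changes the functional. With B3LYP-D3(BJ)/def2-SVP as the reference, PBE0-D3(BJ)/def2-SVP//B3LYP-D3(BJ)/def2-SVP gives a barrier, counted from the reactant at its lowest located minimum, that is 1.5 kcal/mol higher, in electronic energy in the gas phase. The remaining level differs in both functional and basis set. With B3LYP-D3(BJ)/def2-SVP as the reference, ωB97X-D/6-311+G(d,p)//B3LYP-D3(BJ)/def2-SVP gives a barrier, counted from the reactant at its lowest located minimum, that is 4.7 kcal/mol higher, in electronic energy in the gas phase. The barriers can now stand in the same order of levels, headed by the level of the optimisation. The barrier in electronic energy above the reactant at its lowest located minimum in the gas phase, always with the saddle point and the minima on both sides as optimised at B3LYP-D3(BJ)/def2-SVP, comes to 19.4 kcal/mol at B3LYP-D3(BJ)/def2-SVP, 20.9 kcal/mol at PBE0-D3(BJ)/def2-SVP and 24.1 kcal/mol at ωB97X-D/6-311+G(d,p).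

Now the reaction energies, in the same order. The step carries a 6.5 kcal/mol reaction energy at B3LYP-D3(BJ)/def2-SVP in the gas phase, in electronic energy, between the reactant and the product, each at its lowest located minimum. Next stands a 5.0 kcal/mol reaction energy at PBE0-D3(BJ)/def2-SVP//B3LYP-D3(BJ)/def2-SVP in the gas phase, in electronic energy, between the reactant and the product, each at its lowest located minimum. The third entry is a 4.9 kcal/mol reaction energy at ωB97X-D/6-311+G(d,p)//B3LYP-D3(BJ)/def2-SVP in the gas phase, in electronic energy, between the reactant and the product, each at its lowest located minimum. By experiment this kind of rearrangement runs downhill, even where a calculation makes it uphill: in solution, propargylic sulfenates as a rule turn wholly into the allenyl sulfoxides.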